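In this case the discussion can start from the drawing alone. In the reactant `CC[S+:7]([CH-:6]c1ccccc1F)[CH2:9][CH3:2]`, S7 carries the positive formal charge and three carbon substituents. One is a plain ethyl group that holds no reacting atom. The second is an ethyl group bound through its methylene carbon C9, and its methyl carbon C2 bears H2. The third is C6, which carries the negative formal charge, one hydrogen and a phenyl ring with fluorine on the ring carbon adjacent to the point of attachment. The chain from C6 through S7, C9 and C2 to H2 holds five atoms.

The reaction as drawn is `CC[S+:7]([CH2:9][CH3:2])[CH-:6]c1ccccc1F>>[CH2:2]=[CH2:9].CC[S:7][CH2:6]c1ccccc1F`. As drawn, from left to right, this step is an alpha',beta elimination of a free sulfonium ylide over five centres, the ylide carbon taking the beta hydrogen, giving an alkene and a sulfide.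

One bond forms, H2-C6, and two break, H2-C2 and C9-S7. C2-C9 rises to a double bond in the alkene `[CH2:2]=[CH2:9]`. The sulfide `CC[S:7][CH2:6]c1ccccc1F` keeps S7 and the plain ethyl group, C6 there bears two hydrogens, the former H2 among them, and S7 and C6 are formally neutral. The drawing settles which bonds change; it leaves open how high the path climbs and how the changes are ordered.

By bond order is meant the Wiberg bond order in the IAO basis, by charge the IAO charge. Here the level is B3LYP-D3(BJ)/def2-SVP in the gas phase, energies are told in electronic energy and a barrier is measured from the minimum at the reactant end of the path, save where something else is named.

Along the path the atoms to watch are H2, bound to C2 in the reactant, and the pair C9 and S7. The point at 25% of the stretch of the path in which the bonds change has an electronic energy at B3LYP-D3(BJ)/def2-SVP in the gas phase of 5.7 kcal/mol above the minimum at the reactant end of the path, with 2.18 Å for H2-C6 (bond order 0.05), 1.11 Å for H2-C2 (0.90), 2.08 Å for C9-S7 (0.64).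

How high is the climb to the transition state? The computed path has a barrier of 12.5 kcal/mol in electronic energy above the minimum at the reactant end of the path at B3LYP-D3(BJ)/def2-SVP in the gas phase, and beside it stands a barrier of 22.1 kcal/mol in electronic energy above the minimum at the reactant end of the path at ωB97M-V/def2-TZVP//B3LYP-D3(BJ)/def2-SVP in the gas phase.

Where does the transition state lie? Judged by how far the bond changes have come, the transition state is early. Along the path the bonds change in one stage.

Do H2-C2 and H2-C6 change together or one after the other? Along the path H2-C2 and H2-C6 change together.

And how does C9-S7 stand against these two at the transition state? At the transition state, H2-C6 is less advanced than C9-S7, and at the transition state, H2-C2 is less advanced than C9-S7.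

The atom to follow next is H2, and with it S7 and C9. The point at 76% of the stretch of the path in which the bonds change has an electronic energy at B3LYP-D3(BJ)/def2-SVP in the gas phase of 5.1 kcal/mol below the minimum at the reactant end of the path, with 1.12 Å for H2-C6 (bond order 0.83), 1.81 Å for H2-C2 (0.09), 2.56 Å for C9-S7 (0.14). The path goes on beyond the point at 76% of that stretch: the energy there is still 18.2 kcal/mol above the minimum at the product end of the path. The calculation gives a reaction energy of -23.3 kcal/mol in electronic energy between the minima at the two ends of the path at B3LYP-D3(BJ)/def2-SVP in the gas phase.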